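Start with the two sulfines as drawn. In `O=[N+]([O-])c1cccc(/[CH:1]=[S+:2]/[O-:7])c1` a 3-nitrophenyl ring sits directly on C1, and in `CC(C)/[CH:1]=[S+:2]/[O-:7]` an isopropyl group sits on that same carbon. S2 is the next atom along and O7 the one beyond it, drawn with a positive charge on S2 and a negative charge on O7. The partner in both reactions is `FC(F)(F)[C:5]#[CH:6]`, with the trifluoromethyl group on C5 and a hydrogen on C6.

The aryl case runs `O=[N+]([O-])c1cccc(/[CH:1]=[S+:2]/[O-:7])c1.FC(F)(F)[C:5]#[CH:6]>>O=[N+]([O-])c1cccc([C@H:1]2[S:2][O:7][C:5](C(F)(F)F)=[CH:6]2)c1` and the alkyl case runs `CC(C)/[CH:1]=[S+:2]/[O-:7].FC(F)(F)[C:5]#[CH:6]>>CC(C)[C@H:1]1[S:2][O:7][C:5](C(F)(F)F)=[CH:6]1`. C1-C6 forms and O7-C5 forms, and the product is a five-membered ring of C1, S2, O7, C5 and C6. The one group that changes therefore stands on an atom that gains a bond.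

The forecaster reasoned that the trifluoromethyl group would make the alkyne strongly electron-poor. It reasoned that the isopropyl group would donate weakly into the carbon-sulfur double bond and raise the filled orbital of the sulfine toward the empty orbital of the alkyne. The forecaster thought the meta nitro group would pull electron density away from C1 and weaken that match. It expected the aryl ring to give up much of its conjugation with C1 on the way to the transition state. The forecaster argued that both effects would push up the barrier of the aryl member. The forecaster concluded that the isopropyl member would have the lower barrier, and it guessed a size for the gap.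

What follows is electronic energy at ωB97M-V/def2-TZVP on geometries from B3LYP-D3(BJ)/def2-SVP in the gas phase wherever nothing else is named, with each barrier counted from the separated molecules. The blind forecast that the isopropyl member would have the lower barrier does not hold: the barrier in electronic energy above the separated molecules at ωB97M-V/def2-TZVP//B3LYP-D3(BJ)/def2-SVP in the gas phase for the isopropyl member, 19.2 kcal/mol, is higher than that for the 3-nitrophenyl member, 17.5 kcal/mol. On the size of the gap, the blind forecast of 2.0 kcal/mol for the gap by which the isopropyl member would lie below the other, both barriers taken in electronic energy above the separated molecules at ωB97M-V/def2-TZVP//B3LYP-D3(BJ)/def2-SVP in the gas phase, came out 3.7 kcal/mol too large. Set side by side in the calculation, the barrier in electronic energy above the separated molecules at ωB97M-V/def2-TZVP//B3LYP-D3(BJ)/def2-SVP in the gas phase of the 3-nitrophenyl member lies 1.7 kcal/mol below that of the isopropyl member.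

Now for the two transition states. The charges are IAO charges and the bond orders are of Wiberg's kind, in the IAO basis, at B3LYP-D3(BJ)/def2-SVP. The changed group stands on C1. The bonds to ask about are C1-C6 and O7-C5, along with the charges on the four atoms at their ends. The two members are about the same in the share of its change in bond order that C1-C6 has made, the share of its change in bond order that O7-C5 has made, the charge on C1, the charge on O7, the charge on C6 and the charge on C5, all at the transition state. As for the place on the path, the transition state is early in both members.

Then comes the end of the step, the finished ring. Here the reaction energy in electronic energy between the separate, relaxed molecules of the two sides at ωB97M-V/def2-TZVP//B3LYP-D3(BJ)/def2-SVP in the gas phase for the isopropyl member, -57.6 kcal/mol, and that for the 3-nitrophenyl member, -56.9 kcal/mol, are about the same. For the method that produced the geometries, the barrier in electronic energy above the separated molecules at B3LYP-D3(BJ)/def2-SVP in the gas phase for the isopropyl member, 9.2 kcal/mol, and that for the 3-nitrophenyl member, 8.7 kcal/mol, are about the same.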